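What can be read from the drawing before any energy is asked for? The reaction as drawn is `C[C:8]#[N+:1][S-:5].C1CC[C:7](=[O:2])C1>>C[C:8]1=[N:1][S:5][C:7]2(CCCC2)[O:2]1`. A methyl group sits on C8, and C8 is drawn with a triple bond to N1, which bears the positive formal charge. S5, next to N1, bears the negative one. In the ketone, C7 carries O2 as its carbonyl oxygen, and a ring methylene group stands on either side of C7. As drawn, from left to right, this step is a 1,3-dipolar cycloaddition of a nitrile sulfide to a carbonyl group.

Two bonds form, C8-O2 and S5-C7. O2-C7 drops to a single bond, and C8-N1 is drawn triple on the left and double on the right. C7 becomes the atom shared by the old carbocycle and the new ring. What has to be known now? How high is the climb to the saddle point? And what exactly does one mean by that height: which kind of energy, counted from where, at which level, in which medium?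

Those terms have to be fixed before a figure means anything: barriers are counted from the separated molecules; unless something else is named they are given in electronic energy, in the gas phase, at ωB97M-V/def2-TZVP//B3LYP-D3(BJ)/def2-SVP. The calculation starts us from a barrier in electronic energy above the separated molecules at ωB97M-V/def2-TZVP//B3LYP-D3(BJ)/def2-SVP in the gas phase that comes to 7.2 kcal/mol.

Is that bare figure the one to quote? Next in line stands a barrier in electronic energy with zero-point energy above the separated molecules at ωB97M-V/def2-TZVP//B3LYP-D3(BJ)/def2-SVP in the gas phase that comes to 8.4 kcal/mol. The enthalpy of activation is the enthalpy of the saddle point minus that of the separated molecules, with zero-point energy, thermal energy and the pressure-volume term included. This step has a barrier in enthalpy above the separated molecules at ωB97M-V/def2-TZVP//B3LYP-D3(BJ)/def2-SVP in the gas phase that comes to 7.9 kcal/mol. What of free energy? Here the computed value is a barrier in free energy (harmonic, 1 atm) above the separated molecules at ωB97M-V/def2-TZVP//B3LYP-D3(BJ)/def2-SVP in the gas phase that comes to 18.8 kcal/mol. Does the handling of low modes matter? That variant brings a barrier in free energy (low modes after Grimme, 1 atm) above the separated molecules at ωB97M-V/def2-TZVP//B3LYP-D3(BJ)/def2-SVP in the gas phase that comes to 19.9 kcal/mol. And the standard state? Two further values answer that: a barrier in free energy (harmonic, 1 M) above the separated molecules at ωB97M-V/def2-TZVP//B3LYP-D3(BJ)/def2-SVP in the gas phase that comes to 16.9 kcal/mol and a barrier in free energy (low modes after Grimme, 1 M) above the separated molecules at ωB97M-V/def2-TZVP//B3LYP-D3(BJ)/def2-SVP in the gas phase that comes to 18.0 kcal/mol. There is a second measure of that passage: going from electronic energy to free energy (low modes after Grimme, 1 M) at B3LYP-D3(BJ)/def2-SVP in the gas phase raises the barrier, counted from the separated molecules, by 10.8 kcal/mol.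

A sceptic then asks what the method contributes, with the nuclei held where they are. On the geometries optimised at B3LYP-D3(BJ)/def2-SVP, the saddle point's and those of the minima on both sides, the barrier in electronic energy above the separated molecules in the gas phase comes to 4.4 kcal/mol at B3LYP-D3(BJ)/def2-SVP, 13.0 kcal/mol at B3LYP/6-31G(d), 7.7 kcal/mol at B3LYP-D3(BJ)/def2-TZVP, 11.4 kcal/mol at ωB97X-D/def2-TZVP and 7.2 kcal/mol at ωB97M-V/def2-TZVP. Set against the geometry's own level, in electronic energy in the gas phase, the change from B3LYP-D3(BJ)/def2-SVP to B3LYP/6-31G(d)//B3LYP-D3(BJ)/def2-SVP raises the barrier, counted from the separated molecules, by 8.6 kcal/mol. Likewise, in electronic energy in the gas phase, the change from B3LYP-D3(BJ)/def2-SVP to B3LYP-D3(BJ)/def2-TZVP//B3LYP-D3(BJ)/def2-SVP raises the barrier, counted from the separated molecules, by 3.3 kcal/mol. The third comparison runs the same way: in electronic energy in the gas phase, the change from B3LYP-D3(BJ)/def2-SVP to ωB97X-D/def2-TZVP//B3LYP-D3(BJ)/def2-SVP raises the barrier, counted from the separated molecules, by 7.0 kcal/mol.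

What happens once a continuum surrounds the molecules? Going from the gas phase to a conductor-like polarizable continuum model of acetonitrile at B3LYP-D3(BJ)/def2-SVP, in electronic energy, raises the barrier, counted from the separated molecules, by 6.1 kcal/mol. With a second model, going from the gas phase to the SMD (solvation model based on density) continuum model of acetonitrile at B3LYP-D3(BJ)/def2-SVP, in electronic energy, raises the barrier, counted from the separated molecules, by 6.8 kcal/mol. The other medium needs the same check. Going from the gas phase to a conductor-like polarizable continuum model of toluene at B3LYP-D3(BJ)/def2-SVP, in electronic energy, raises the barrier, counted from the separated molecules, by 3.1 kcal/mol. Its second model completes the set: going from the gas phase to the SMD (solvation model based on density) continuum model of toluene at B3LYP-D3(BJ)/def2-SVP, in electronic energy, raises the barrier, counted from the separated molecules, by 4.6 kcal/mol.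

Where does the step lead? The step has a -18.2 kcal/mol reaction energy in electronic energy between the minima at the two ends of the path at B3LYP-D3(BJ)/def2-SVP in the gas phase. The path has a -27.0 kcal/mol reaction energy in electronic energy between the minima at the two ends of the path at ωB97M-V/def2-TZVP//B3LYP-D3(BJ)/def2-SVP in the gas phase.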